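Student: How high is the barrier when the allyl group of `C=CCSC=C` moves from sulfur to carbon, and what does the transition state look like?

Tutor: Let me begin where a forecaster began who saw only the drawn structures and no number. The forecaster thought at once of a shift of the allyl group through a ring of six reacting atoms, in a chair. You can follow that on the labelled reaction, `[CH2:7]=[CH:3][CH2:9][S:2][CH:8]=[CH2:4]>>[CH2:7]([CH:3]=[CH2:9])[CH2:4][CH:8]=[S:2]`. The ring runs through S2, C8, C4, C7, C3 and C9. In the drawing C4-C7 forms and S2-C9 breaks. In the same drawing C8-S2 rises to a double bond and C9-C3 rises to a double bond. C4-C8 drops to a single bond, and C3-C7 drops to a single bond. The product `C=CCCC=S` therefore carries a carbon-sulfur double bond at one end and a terminal alkene at the other.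

From there the forecaster reasoned about the two distances. It reasoned that sulfur is a big, polarizable atom whose bond to carbon is long and weak, so the breaking bond should be stretched to a long distance at the saddle point. The forming bond joins two methylene ends, and the forecaster expected it to sit at the usual separation of a partial carbon-carbon bond.

On the barrier, the forecaster argued that the weak bond to sulfur should keep the climb moderate. It also held that sulfur should support the cyclic array of six electrons. On the position of the saddle point, the forecaster reasoned that the new carbon-sulfur double bond would be a weak one, so the step should gain next to nothing in energy. A step that is close to thermoneutral should, the forecaster concluded, have its transition state midway between the two sides. It assumed that hydrogens alone on the reacting atoms would add no further push in either direction.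

Now to the calculation. It finds that the path has a single stage, and the saddle point on it carries a single imaginary frequency of 395i cm-1. In the chair-shaped ring the calculation gives C4-C7 at 2.15 Å and S2-C9 at 2.35 Å at the transition state. For reference, the bond to sulfur starts as S2-C9 at 1.85 Å at the reactant end of the path, and the new bond ends as C4-C7 at 1.55 Å at the product end of the path.

To ask how far the bonds have come we need a convention: charges are IAO charges and bond orders are Wiberg bond orders in the IAO basis, at B3LYP-D3(BJ)/def2-SVP. With it, the calculation gives C4-C7 with a bond order of 0.41 at the transition state and S2-C9 with a bond order of 0.45. The four bonds around the rest of the ring can be read the same way: C8-S2 with a bond order of 1.41, C9-C3 with a bond order of 1.45 and C4-C8 with a bond order of 1.51. The remaining one is C3-C7 with a bond order of 1.46. As a measure over the ring, the calculation gives a synchronicity of 0.88 at the transition state, and on average the two forming and breaking bonds stand at 48% of their change in bond order at the transition state.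

Sulfur itself is worth a look. The calculation assigns a charge of 0.15 e on S2 at the reactant end of the path and then a charge of -0.03 e on S2 at the transition state.

Your question was about the height, and for that one more convention: energies are given in electronic energy at ωB97M-V/def2-TZVP//B3LYP-D3(BJ)/def2-SVP in the gas phase, unless something else is named, and a barrier is counted from the reactant at its lowest located minimum. The calculation gives a 26.9 kcal/mol barrier in electronic energy above the reactant at its lowest located minimum at ωB97M-V/def2-TZVP//B3LYP-D3(BJ)/def2-SVP in the gas phase. Across the whole step it gives a reaction energy of -1.5 kcal/mol in electronic energy between the separate, relaxed molecules of the two sides at ωB97M-V/def2-TZVP//B3LYP-D3(BJ)/def2-SVP in the gas phase.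

What remains is to hold each guess against these values, one at a time. On the forming bond, the blind forecast of 2.25 Å for C4-C7 at the transition state came out 0.10 Å too long, which counts as a hit. On the breaking bond, the forecast of 2.40 Å for S2-C9 came out 0.05 Å too long, which counts as a hit. On where the saddle point lies, the blind forecast that the transition state would be central holds: the saddle point is central. And on the height you asked about, the blind forecast of 26.0 kcal/mol for the barrier in electronic energy above the reactant at its lowest located minimum at ωB97M-V/def2-TZVP//B3LYP-D3(BJ)/def2-SVP in the gas phase came out 0.9 kcal/mol too low, which counts as a hit.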